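How close can somebody come to the barrier and the transition state of this step with nothing but the structures in hand?

Start with what the forecaster could see, and what not. It had the drawn reaction, the bonds that change, the level and the medium, and it had no number from the calculation. Here is the reaction as drawn: `FC(F)(F)[C:7]([CH:2]=[C:4]=[O:9])=[O:10].Cl[C:5]#[CH:8]>>FC(F)(F)[c:7]1[cH:2][c:4](=[O:9])[cH:8][c:5](Cl)[o:10]1`. As drawn, from left to right, this step is a [4+2] cycloaddition of an alpha-oxoketene with an alkyne to a 4H-pyran-4-one. Partner A is `[O:9]=[C:4]=[CH:2][C:7](=[O:10])C(F)(F)F`, which bears C2, C4, C7, O9 and O10, and partner B is `[CH:8]#[C:5]Cl`, which bears C5 and C8.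

Read the drawing atom by atom. In partner A, C7 bears the trifluoromethyl group and the carbonyl oxygen O10, C2 joins C7 to C4, and C4 is the central ketene carbon with O9 on it. In partner B, C5 bears the chlorine and C8 bears the hydrogen. Two bonds form, O10-C5 and C4-C8. The product as drawn holds a six-membered ring, with the chlorine and the trifluoromethyl group on the carbons either side of its ring oxygen.

So what did the forecaster make of this? The forecaster reasoned that the ketene carbon C4 would be strongly electrophilic. It thought the trifluoromethyl group on C7 would make C4 more electrophilic still and bring the barrier down. The forecaster expected C4-C8 to run ahead of O10-C5, and it expected O10-C5 to be much the longer distance at the transition state. The forecaster argued that an alkyne should push the barrier up, and that the strong electrophile and the ring closure should hold it in check. The forecaster concluded that long forming bonds and a strongly downhill reaction would mean an early transition state.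

Now the calculation, with the geometry ahead of the energies. The path runs in one stage. The new ring has an O10-C5 distance of 1.35 Å at the product end of the path and a C4-C8 distance of 1.47 Å, and those two lengths are the yardstick for the saddle point. Turn now to the saddle point itself, where the optimised structure has a C4-C8 distance of 2.00 Å at the transition state. The forecast of 2.15 Å for C4-C8 was 0.15 Å too long, which counts as a hit. The carbon-oxygen contact comes next, with an O10-C5 distance of 2.34 Å. The forecast of 2.55 Å for O10-C5 was 0.21 Å too long.

That settles the distances, so how high is the climb? The level is ωB97M-V/def2-TZVP//B3LYP-D3(BJ)/def2-SVP in the gas phase and the energies are given in electronic energy, unless something else is named; a barrier is counted from the separated molecules. With the saddle point and the minima on both sides kept as optimised at B3LYP-D3(BJ)/def2-SVP, the barrier in electronic energy above the separated molecules in the gas phase comes to 13.2 kcal/mol at B3LYP-D3(BJ)/def2-SVP, 17.0 kcal/mol at B3LYP/6-31G(d), 12.7 kcal/mol at PBE0-D3(BJ)/def2-SVP, 19.4 kcal/mol at ωB97X-D/def2-SVP and 21.2 kcal/mol at ωB97M-V/def2-TZVP. The blind forecast of 19.0 kcal/mol for the barrier in electronic energy above the separated molecules at ωB97M-V/def2-TZVP//B3LYP-D3(BJ)/def2-SVP in the gas phase was 2.2 kcal/mol too low. The step as a whole ends at a reaction energy of -61.4 kcal/mol in electronic energy between the separate, relaxed molecules of the two sides at ωB97M-V/def2-TZVP//B3LYP-D3(BJ)/def2-SVP in the gas phase.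

What goes into the climb at the saddle point? Bending each partner into its saddle-point shape has a price, and the electronic distortion energy of partner B at B3LYP-D3(BJ)/def2-SVP in the gas phase, 10.3 kcal/mol, is smaller than that of partner A, 17.5 kcal/mol. Beside those two prices stands an electronic interaction energy of -14.5 kcal/mol between the two distorted partners at the transition state at B3LYP-D3(BJ)/def2-SVP in the gas phase.

Now the frontier orbitals, where two pairings are open to the partners. The gap from the HOMO of partner A to the LUMO of partner B at B3LYP-D3(BJ)/def2-SVP, 8.9 eV, is larger than the gap from the HOMO of partner B to the LUMO of partner A at B3LYP-D3(BJ)/def2-SVP, 5.3 eV.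

One question remains: how far have the bonds come at the saddle point? The bond orders are of Wiberg's kind, in the IAO basis and the charges are IAO charges, at B3LYP-D3(BJ)/def2-SVP. On charge, partner B has given up 0.21 e of charge at the transition state, and partner A has taken up 0.21 e of charge at the transition state. The two forming bonds show a bond order of 0.38 for C4-C8 at the transition state and a bond order of 0.12 for O10-C5. Among the other ring bonds the saddle point has a bond order of 1.24 for C7-C2, a bond order of 1.40 for C2-C4 and a bond order of 1.65 for O10-C7. The triple bond of partner B stands with a bond order of 2.39 for C5-C8. Now the share of each change along the path: C4-C8 has made 35% of its change in bond order, and O10-C5 has made 11% of its change in bond order. On average the two forming bonds stand at 23% of their change in bond order. The blind forecast that the transition state would be early holds: this is an early transition state.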